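Which bonds change in the step `[CH:8]#[N+:9][S-:5].C[C:3](c1ncco1)=[O:4]>>C[C@:3]1(c2ncco2)[S:5][N:9]=[CH:8][O:4]1`, and what barrier does this step carry?

In the ketone, the carbonyl carbon C3 bears a methyl group and an oxazole ring, joined through the ring carbon that lies between the ring nitrogen and the ring oxygen. O4 is the carbonyl oxygen and has no other neighbour. The second molecule is a chain of three heavy atoms, C8, N9 and S5. C8 carries one hydrogen and is triply bonded to N9; N9 bears the positive formal charge, and S5, at the other end of the chain, bears the negative one.

As drawn, from left to right, this step is a 1,3-dipolar cycloaddition of a nitrile sulfide to a carbonyl group.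

The two ends of the chain, C8 and S5, are the atoms that bond to the carbonyl group. Two bonds form. C8-O4 joins the carbon end of the chain to the carbonyl oxygen, and S5-C3 joins the sulfur end to the carbonyl carbon. No bond breaks as drawn. C8-N9, triple in the reactant, drops to a double bond, and O4-C3 drops to a single bond. The sulfur-nitrogen bond is drawn single on both sides, and the methyl group and the oxazole ring are drawn unchanged.

The product `C[C@@:3]1(c2ncco2)[O:4][CH:8]=[N:9][S:5]1` holds a new five-membered ring. Its members are C3, S5, N9, C8 and O4, and its one double bond is C8-N9. It is drawn with no formal charges. C3 now bears four different groups, the methyl group, the oxazole ring, S5 and O4, and is drawn as a stereocentre of one configuration.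

In this class two molecules meet at the saddle point; level, geometries and harmonic frequencies: B3LYP-D3(BJ)/def2-SVP; ideal gases, 298.15 K, 1 atm each; barriers count from the separated molecules. A Gibbs free energy of activation adds to the electronic barrier the changes in zero-point energy, thermal enthalpy and, times minus the temperature, entropy. In electronic energy 3.0 kcal/mol, in free energy 15.8 kcal/mol: this reaction's correction comes to +12.8 kcal/mol. By itself the entropy term is +12.1 kcal/mol: two molecules that moved freely are one unit at the saddle point, and that motion is now vibration. 42 reactions of the class are counted: their median correction is +13.8 kcal/mol, and four of five run from +12.3 kcal/mol to +15.1 kcal/mol; here it lies inside that range. What to try on a further reaction of the class: add 13.8 kcal/mol, allow a margin of 1.5 kcal/mol; at least four cases in five stayed inside that. Here: 3.0 kcal/mol plus 13.8 kcal/mol makes 16.8 kcal/mol, against 15.8 kcal/mol computed: 1.0 kcal/mol apart, inside the margin.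

How often such an estimate holds was counted on some computed cases of the class; for further cases it may hold less often.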